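Take a look at the two molecules as drawn, before any energy comes in. In `Br/[CH:5]=[CH:3]/[CH:6]=[CH2:9]` you find a bromine on C5, at one end of the diene, and C9 at the other end is a bare methylene end. In `COC(=O)[CH:2]=[CH2:7]` the ester group sits on C2, and its neighbour C7 is a methylene end as well.

What must happen when they meet? Two new bonds form, one at each end of the diene, and the reacting atoms form a ring of six atoms, with the diene s-cis. C6-C3 rises to a double bond. C9-C6 drops to a single bond, C3-C5 drops to a single bond, and C7-C2 drops to a single bond.

Which end meets which? That is the fork. In the ortho pairing C9-C7 forms and C5-C2 forms, as in `Br/[CH:5]=[CH:3]/[CH:6]=[CH2:9].COC(=O)[CH:2]=[CH2:7]>>COC(=O)[C@@H:2]1[C@H:5](Br)[CH:3]=[CH:6][CH2:9][CH2:7]1`. In the meta pairing C9-C2 forms and C5-C7 forms. Each pairing then goes by two names, endo and exo, and you have four paths from the same starting structures. The endo ortho path leads to `COC(=O)[C@H]1CCC=C[C@H]1Br`, the exo meta path to `COC(=O)[C@@H]1CC=C[C@@H](Br)C1`, the endo meta path to `COC(=O)[C@H]1CC=C[C@@H](Br)C1` and the exo ortho path to `COC(=O)[C@H]1CCC=C[C@@H]1Br`.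

What would you guess from the structures alone? The forecaster reasoned that the bromine on C5 would act as a weak donor through its lone pairs. It expected that donation to push the largest coefficient of the highest occupied orbital onto C9. The lowest unoccupied orbital of the ester partner should be largest on C7. The forecaster reasoned that C9 with C7 would then be the best match, and it thought that both meta paths should lie above both ortho paths. For the two orientations the forecaster argued that the endo approach would gain a stabilizing interaction from the carbonyl over the diene, and it judged that this gain should outweigh any cost in the ortho pair. The forecaster expected that endo ortho would come lowest, then exo ortho, then endo meta, with exo meta highest.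

What follows is electronic energy at ωB97M-V/def2-TZVP on geometries from B3LYP-D3(BJ)/def2-SVP in the gas phase wherever nothing else is named, with each barrier counted from the separated molecules. The blind forecast that the barriers would rise in the order the endo ortho path, the exo ortho path, the endo meta path and the exo meta path stays open: the calculation does not settle it: in rising order of the barrier in electronic energy above the separated molecules at ωB97M-V/def2-TZVP//B3LYP-D3(BJ)/def2-SVP in the gas phase: the endo ortho path, 16.7 kcal/mol, and the exo ortho path, 16.7 kcal/mol, and the endo meta path, 17.1 kcal/mol, and the exo meta path, 17.2 kcal/mol, about the same.

What do the four transition states look like? By bond order is meant the Wiberg bond order in the IAO basis, by charge the IAO charge, at B3LYP-D3(BJ)/def2-SVP. The transition state is early in all four paths.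

Begin with the endo ortho path. C9-C7 has covered 46% of the way to its product bond order at the transition state of the endo ortho path, and C5-C2 has covered 25% of the way to its product bond order. At the transition state of the endo ortho path, C5-C2 is less advanced than C9-C7. What of the two substituted carbons? This structure has C5 with a charge of -0.19 e at the transition state of the endo ortho path and C2 with a charge of -0.20 e.

Turn to the exo meta path, with the other pairing. C9-C2 has covered 29% of the way to its product bond order at the transition state of the exo meta path, and C5-C7 has covered 40% of the way to its product bond order. Its substituted carbons are C5 with a charge of -0.17 e and C2 with a charge of -0.20 e.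

The endo meta path has the same pairing. C9-C2 has covered 30% of the way to its product bond order at the transition state of the endo meta path, and C5-C7 has covered 40% of the way to its product bond order. Its substituted carbons are C5 with a charge of -0.17 e and C2 with a charge of -0.19 e.

Back to the ortho pairing with the exo ortho path. C9-C7 has covered 45% of the way to its product bond order at the transition state of the exo ortho path, and C5-C2 has covered 25% of the way to its product bond order. At the transition state of the exo ortho path, C5-C2 is less advanced than C9-C7. Its substituted carbons are C5 with a charge of -0.18 e at the transition state of the exo ortho path and C2 with a charge of -0.20 e.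

Now the two ortho paths once more. The barrier in electronic energy above the separated molecules at ωB97M-V/def2-TZVP//B3LYP-D3(BJ)/def2-SVP in the gas phase of the endo ortho path and that of the exo ortho path lie 0.0 kcal/mol apart, which counts as about the same. The endo ortho path and the exo ortho path lie too close to name a winner.

How do the meta paths stand beside the endo ortho path? The barrier in electronic energy above the separated molecules at ωB97M-V/def2-TZVP//B3LYP-D3(BJ)/def2-SVP in the gas phase of the endo ortho path and that of the endo meta path lie 0.4 kcal/mol apart, which counts as about the same. The barrier in electronic energy above the separated molecules at ωB97M-V/def2-TZVP//B3LYP-D3(BJ)/def2-SVP in the gas phase of the endo ortho path and that of the exo meta path lie 0.5 kcal/mol apart, which counts as about the same. All four paths span a range of 0.5 kcal/mol between the lowest and the highest value of the barrier in electronic energy above the separated molecules at ωB97M-V/def2-TZVP//B3LYP-D3(BJ)/def2-SVP in the gas phase in the series.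

A second set of barriers sits beside these. The endo ortho path has a barrier on the endo ortho path of 9.2 kcal/mol in electronic energy above the separated molecules at B3LYP-D3(BJ)/def2-SVP in the gas phase. The exo meta path shows a barrier on the exo meta path of 10.9 kcal/mol in electronic energy above the separated molecules at B3LYP-D3(BJ)/def2-SVP in the gas phase. The endo meta path comes to a barrier on the endo meta path of 10.7 kcal/mol in electronic energy above the separated molecules at B3LYP-D3(BJ)/def2-SVP in the gas phase. The exo ortho path has a barrier on the exo ortho path of 9.4 kcal/mol in electronic energy above the separated molecules at B3LYP-D3(BJ)/def2-SVP in the gas phase.

And what of the two sides of the reaction, once the ring stands? In rising order of the reaction energy in electronic energy between the separate, relaxed molecules of the two sides at ωB97M-V/def2-TZVP//B3LYP-D3(BJ)/def2-SVP in the gas phase: the exo meta path, -49.4 kcal/mol, and the endo ortho path, -49.0 kcal/mol, and the exo ortho path, -48.5 kcal/mol, about the same; the endo meta path, -47.4 kcal/mol.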